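`CCn1nc(C(N)=O)[c:2]([NH:6][C:5]([c:4]2ccc(Cn3nc(C)cc3C)s2)=[O:7])[cH:1]1`

On both sides of the step the skeleton is the same: the thiophene ring holds C5 through C4, C5 carries O7, and N6 joins C5 to C2 of a pyrazole ring, which bears a primary carboxamide beside C2 and an ethyl group on a ring nitrogen. The far carbon of the thiophene ring carries a methylene link to another pyrazole ring, with methyl groups. The molecule is this: `CCn1nc(C(N)=O)[c:2]([NH:6][C:5]([c:4]2ccc(Cn3nc(C)cc3C)s2)=[O:7])[cH:1]1`. No bond forms or breaks: this is a rotation about the carbon-nitrogen bond of an N-aryl amide. The moving part is C5-N6, and H6 and C2 are the groups on N6 that swing around it. H6 and C2 trade places: H6 is on the side of O7 in the form it leaves, C2 in the form it reaches. The neural network potential OrbMol v2 yielded structures and energies.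

The forecaster worked from the drawing, the type of step and a note on the start, with no number in hand. It took C5-N6 as the axis and read the start, with H6 on the side of O7, as the less favoured cis-type amide, the pyrazole ring beside the thiophene ring and probably twisted out of the amide plane, though H6 might still reach the neighbouring carboxamide. It judged the end, with C2 on the side of O7, to be the usual trans-type amide, flat and uncrowded, held by a hydrogen-bonded ring from H6 to the carboxamide oxygen and a weak contact between the hydrogen on C1 and O7, and therefore clearly lower. At the saddle it pictured the nitrogen lone pair leaving the carbonyl system and the nitrogen starting to pyramidalise. The aryl group on nitrogen and the conjugating thiophene on carbon both weakened the amide resonance, so it took the intrinsic barrier as modest and counted the climb from the higher start as that barrier minus the gap between the forms. It also reckoned that the axis would lengthen as the partial double bond was lost.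

The calculation begins with the axis. C5-N6 reads 1.44 Å at the saddle point, against 1.37 Å in the form it leaves and 1.36 Å in the form it reaches. The guess for the axis at the saddle point, 1.43 Å, came out 0.01 Å too short. At the saddle point the torsion angle O7-C5-N6-H6 comes to 64°; it is about 10° in the form it leaves and about 180° in the form it reaches. The torsion O7-C5-N6-C2 passes from about -155° in the form it leaves to -63° in the transition structure and to about 0° in the form it reaches. At the transition state both groups on N6 lean toward O7, one on each face of the carbonyl plane. The sum of the three bond angles at N6 is 358° in the form it leaves, about 340° at the saddle point and 360° in the form it reaches. At the transition state C5-O7 reads 1.21 Å; it is 1.22 Å in the form it leaves and 1.22 Å in the form it reaches. A turn about C2-N6 comes with the motion. The tilt about C2-N6, counted from flat, goes from about 0° in the form it leaves to about 40° in the transition structure and to about 0° in the form it reaches. C5-C4 turns as well on the way. C5-C4 moves from 1.48 Å in the form it leaves to 1.46 Å at the saddle point and to 1.48 Å in the form it reaches. Just one of the two paths over the top was followed.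

The energy account follows. OrbMol v2 approximates ωB97M-V/def2-TZVPD. Every figure below stands on one footing. Barriers count from the first minimum, in gas-phase electronic energy. The step costs a 9.5 kcal/mol barrier. One initial conformer lies behind the barrier. The guess for the barrier, 12.0 kcal/mol, came out 2.5 kcal/mol too high. The end lies 8.7 kcal/mol below the start, which leaves a barrier of 18.2 kcal/mol for the way back. For end minus start the guess was -6.0 kcal/mol, 2.7 kcal/mol too high.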